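Question: how high does the barrier of the step `C/[CH:4]=[C:9](/C)N.N[CH2:3][CH:7]=O>>C[C@H:4]([C@:9](C)(N)[CH:7]=O)[CH2:3]N` come out at each level of theory applied to one set of optimised structures?

Answer: in `C/[CH:4]=[C:9](/C)N`, C9 carries a methyl group and an amino group and is double-bonded to C4, which carries a methyl group and one hydrogen. In `N[CH2:3][CH:7]=O`, C3 is a methylene carbon with an amino group, and it is bonded to the aldehyde carbon C7. In `C[C@H:4]([C@:9](C)(N)[CH:7]=O)[CH2:3]N`, C9 carries C7 beside its methyl and amino groups, and C4 carries C3 with its amino group. So C3-C4 forms, C7-C9 forms, C3-C7 breaks, and C9-C4 drops to a single bond. At the saddle point, the reacting atoms C3, C4, C9 and C7 form a ring of four atoms. That saddle point and the minima on both sides were optimised at B3LYP-D3(BJ)/def2-SVP, and every other level is a single point on those geometries.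

How high is the barrier at the geometry's own level, what does its dispersion term contribute, and what do the other levels give? Unless something else is named, an energy here is an electronic energy at B3LYP-D3(BJ)/def2-SVP in the gas phase, and a barrier is counted from the separated molecules. The geometry's own level gives a 59.9 kcal/mol barrier in electronic energy above the separated molecules at B3LYP-D3(BJ)/def2-SVP in the gas phase.

The first single point is B3LYP/def2-SVP, which has the basis set of the geometry's own level and leaves out the dispersion term. The calculation here arrives at a 67.6 kcal/mol barrier in electronic energy above the separated molecules at B3LYP/def2-SVP//B3LYP-D3(BJ)/def2-SVP in the gas phase. At B3LYP-D3(BJ)/def2-SVP, in electronic energy, the D3(BJ) dispersion term lowers the barrier, counted from the separated molecules, by 7.7 kcal/mol.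

Two single points remain, which share one basis set and differ in functional. The first of them comes to a 62.4 kcal/mol barrier in electronic energy above the separated molecules at M06-2X/def2-TZVP//B3LYP-D3(BJ)/def2-SVP in the gas phase. In electronic energy in the gas phase, the change from B3LYP-D3(BJ)/def2-SVP to M06-2X/def2-TZVP//B3LYP-D3(BJ)/def2-SVP raises the barrier, counted from the separated molecules, by 2.5 kcal/mol. The second comes to a 62.8 kcal/mol barrier in electronic energy above the separated molecules at ωB97M-V/def2-TZVP//B3LYP-D3(BJ)/def2-SVP in the gas phase. In electronic energy in the gas phase, the change from B3LYP-D3(BJ)/def2-SVP to ωB97M-V/def2-TZVP//B3LYP-D3(BJ)/def2-SVP raises the barrier, counted from the separated molecules, by 2.9 kcal/mol.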